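`c1[c:6](Nc2cccc(Cn3cncc3)c2)[cH:2][cH:4]cc1OC.[CH3:7]`

What barrier and what C2-C7 distance belong to this step, `c1[c:6](Nc2cccc(Cn3cncc3)c2)[cH:2][cH:4]cc1OC.[CH3:7]>>O(C)C1=C[C:6](Nc2cc(Cn3cncc3)ccc2)[C@H:2]([CH3:7])[CH:4]=C1`?

On seeing these structures the forecaster thought that nothing would break apart except the delocalisation of the ring, so it expected an exothermic step. It reasoned that the unpaired electron in the adduct would spread over C6, C4 and the methoxy-bearing carbon. The forecaster concluded that C2 should be about the most favourable site on the ring, since the amino group on C6 and the methoxy group would both stand on positions of high spin density. The nitrogen lone pair in particular was expected to stabilise the developing radical. The forecaster judged the methyl radical to be nearly neutral in polarity, and it expected the two groups to help through delocalisation. From this the forecaster inferred that the electronic barrier should fall slightly below that of plain benzene.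

Next, be patient with the free energy, which the forecaster treated separately. The forecaster argued that the entropy cost of joining two species into one would dominate. It reasoned that the lost translational and rotational freedom would be only partly offset by soft modes at the saddle point. The forecaster concluded that the free energy barrier should come from this cost and the electronic part combined.

For the geometry the forecaster expected an early transition state, as an exothermic step with that barrier should have one. It pictured C2-C7 as a forming bond that should remain long.

Now let us turn to what the calculation holds. The change drawn is an attack of a small carbon radical at a carbon of a six-membered aromatic ring. A neural network potential named OrbMol v2 provided the coordinates and energies. Counting starts at the separate molecules, in gas-phase free energy (1 atm, 298 K, Grimme's treatment of low modes).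

Comparing the two sides gives a reaction energy that comes to -3.3 kcal/mol between the isolated, relaxed molecules of the two sides. For the saddle point, the calculation returns a barrier that comes to 18.9 kcal/mol. The blind guess of 16.5 kcal/mol for the barrier was 2.4 kcal/mol too low. The path was traced from a single initial conformer.

Let us look at the bonds around C2 next. The ring carries C2-C6 measuring 1.39 Å at the reactant end of the path and a C4-C2 distance of 1.39 Å in the path's first minimum. Those same two bonds then show C2-C6 measuring 1.51 Å at the product end and a C4-C2 distance of 1.50 Å at the product end, beside C2-C7 at 1.55 Å in the path's last minimum. Between the two sides stand a C2-C6 distance of 1.42 Å at the saddle and a C4-C2 distance of 1.41 Å at the saddle point. The new bond there has C2-C7 of length 2.19 Å at the saddle point. The guess of 2.30 Å for C2-C7 came out 0.11 Å too long. The potential stands in for ωB97M-V in def2-TZVPD. To agree with DFT on similar steps, the energy of the separated reactants was raised by four tenths of a kcal/mol.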